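The bonds to be made and broken are named by the atom labels of the reaction as drawn: `COC(=O)[C@]1(OC(C)=O)C[C@:9]2(C)[N:4]=[CH:7][C@H:6]1[N:1]=[N:3]2>>COC(=O)[C@]1(OC(C)=O)C[C:9](C)=[N:4][CH:7]=[CH:6]1.[N:1]#[N:3]`. The step drawn here, read from left to right, is a retro-Diels-Alder loss of dinitrogen from the bridged adduct of an azine and an alkene or allene. Two bonds break, C9-N3 and N1-C6, and no pair of atoms that stands unbonded on the left acquires a bond on the right. The reactant, `COC(=O)[C@]1(OC(C)=O)C[C@:9]2(C)[N:4]=[CH:7][C@H:6]1[N:1]=[N:3]2`, is a bicyclic molecule whose two bridgehead carbons are linked by three bridges of two atoms each: an azo bridge, an imine bridge and a bridge of two saturated carbons. Two molecules stand on the right. One is `COC(=O)[C@@]1(OC(C)=O)[CH:6]=[CH:7][N:4]=[C:9](C)C1`, a monocyclic six-membered ring with one ring nitrogen; the other is dinitrogen, `[N:1]#[N:3]`, made up of N1 and N3. With C9-N3 and N1-C6 gone, N3-N1 rises to a triple bond. In the remaining ring, C9-N4 rises to a double bond, C7-N4 drops to a single bond and C6-C7 rises to a double bond. The chain C9, N4, C7, C6 on the right therefore has its two double bonds at its ends, linked by the single bond between N4 and C7. C9 carries a methyl group and C6 a hydrogen; both carbons are stereocentres on the left, and neither is one on the right. A methylene carbon joins C9 to the quaternary ring carbon bonded to C6, and that quaternary carbon carries a methyl ester group and an acetoxy group. A reaction energy here is the product side's energy less the reactant side's, taken between the separate, relaxed molecules of the two sides; the class is one in which one molecule becomes two; a single level serves throughout, B3LYP-D3(BJ)/def2-SVP in the gas phase, for geometries and harmonic frequencies too; 298.15 K, every species an ideal gas at 1 atm. This step has an electronic reaction energy of -32.7 kcal/mol; in free energy it stands at -48.1 kcal/mol: a correction of -15.4 kcal/mol. -13.2 kcal/mol is the entropy term by itself: splitting one molecule into two trades vibration for translation and rotation; beside the entropy term stands -2.2 kcal/mol of zero-point energy and thermal enthalpy. Over 8,144 computed steps of every class in which one molecule becomes two (up to 24 non-hydrogen atoms), the median of the corrections is -15.1 kcal/mol and four in five fall between -17.1 kcal/mol and -13.3 kcal/mol; without a class to go by, the estimate is the electronic reaction energy less 15.1 kcal/mol, give or take 2.0 kcal/mol. That margin comes from the steps counted, most of which lose a small molecule, and does not hold for every class: many steps that split a molecule take off about 18 kcal/mol. Counting this class alone, 538 steps give a median correction of -15.3 kcal/mol, four in five between -15.8 kcal/mol and -14.9 kcal/mol; this step lies inside that range. The reaction energy in free energy of a further step of this class is estimated by its electronic reaction energy less 15.3 kcal/mol, the margin being 0.5 kcal/mol (how far that range reaches from its median); neither margin says how accurate a reaction energy is at this level: each measures the spread of the correction. The coarser rule, worked on this step, gives -47.8 kcal/mol where the calculation has -48.1 kcal/mol: 0.3 kcal/mol apart, inside the coarser rule's margin of 2.0 kcal/mol. By the class's rule the estimate is -32.7 kcal/mol less 15.3 kcal/mol, or -48.0 kcal/mol: a gap of 0.1 kcal/mol to the computed -48.1 kcal/mol, inside that rule's margin of 0.5 kcal/mol; here the class's rule comes nearer.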